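The first partner, `[O-:9][N+:8]#[C:7]Cl`, is a chain of three reacting atoms, C7, N8 and O9. C7 bears a chlorine, N8 is drawn with a positive formal charge and O9 with a negative one. The second partner, `[CH2:3]=[C:4](C)C`, is an alkene in which C4 bears two methyl groups, while C3 is a plain methylene end.

What has to happen to reach `C[C:4]1(C)[CH2:3][O:9][N:8]=[C:7]1Cl`? C7-C4 forms and O9-C3 forms. C7-N8 drops to a double bond and C4-C3 drops to a single bond. The product holds a ring of five atoms, with the chlorine still on C7 and both methyl groups still on C4. At the transition state the reacting atoms likewise form a ring of five atoms.

How high should the climb be? The forecaster reasoned that the chlorine pulls electron density from the three-atom partner and helps it accept. It reasoned that the two methyl groups make the alkene a good donor. The forecaster expected additions of this kind to cost a moderate amount. It thought that closing a bond at a carbon with no hydrogen left would add something on top. For the reaction energy the forecaster argued that two strong single bonds replace two pi bonds, so a large release of energy should follow. It expected the methyl groups to trim that release slightly.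

Before any energy, the convention: what follows is electronic energy at ωB97M-V/def2-TZVP on geometries from B3LYP-D3(BJ)/def2-SVP in the gas phase wherever nothing else is named, with each barrier counted from the separated molecules. For the saddle point the calculation finds a barrier in electronic energy above the separated molecules at ωB97M-V/def2-TZVP//B3LYP-D3(BJ)/def2-SVP in the gas phase that comes to 11.9 kcal/mol. The blind forecast of 15.0 kcal/mol for the barrier in electronic energy above the separated molecules at ωB97M-V/def2-TZVP//B3LYP-D3(BJ)/def2-SVP in the gas phase came out 3.1 kcal/mol too high.

What of the whole step from one side to the other? The ring closure comes with a reaction energy of -59.5 kcal/mol in electronic energy between the separate, relaxed molecules of the two sides at ωB97M-V/def2-TZVP//B3LYP-D3(BJ)/def2-SVP in the gas phase. On that quantity, the blind forecast of -45.0 kcal/mol for the reaction energy in electronic energy between the separate, relaxed molecules of the two sides at ωB97M-V/def2-TZVP//B3LYP-D3(BJ)/def2-SVP in the gas phase came out 14.5 kcal/mol too high.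

From where else can the same saddle point be counted? The two partners form a complex on the way in, and from that starting point the step has a barrier in electronic energy above the complex of the two partners at ωB97M-V/def2-TZVP//B3LYP-D3(BJ)/def2-SVP in the gas phase that comes to 15.4 kcal/mol.

What do other levels make of the same geometries? Side by side, keeping the structures of the saddle point and of the minima on both sides as B3LYP-D3(BJ)/def2-SVP gave them, the barrier in electronic energy above the separated molecules in the gas phase is 6.4 kcal/mol at B3LYP-D3(BJ)/def2-SVP, 4.4 kcal/mol at B3LYP-D3(BJ)/6-31G(d), 10.5 kcal/mol at M06-2X/6-31G(d), 13.9 kcal/mol at ωB97X-D/def2-TZVP and 11.9 kcal/mol at ωB97M-V/def2-TZVP.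

What does a surrounding medium change? For the polar medium, going from the gas phase to a conductor-like polarizable continuum model of acetonitrile at B3LYP-D3(BJ)/def2-SVP, in electronic energy, raises the barrier, counted from the separated molecules, by 1.6 kcal/mol. With the other model of that medium, going from the gas phase to the SMD (solvation model based on density) continuum model of acetonitrile at B3LYP-D3(BJ)/def2-SVP, in electronic energy, moves the barrier, counted from the separated molecules, by 0.8 kcal/mol, which counts as about the same. For the hydrocarbon medium, going from the gas phase to a conductor-like polarizable continuum model of toluene at B3LYP-D3(BJ)/def2-SVP, in electronic energy, moves the barrier, counted from the separated molecules, by 0.9 kcal/mol, which counts as about the same.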